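I take the step as drawn: `c1(N2CCOc3ncnc(N)c3C2=O)ccc(cc1)[C@H]1CC[C@@H](CC1)/[CH:1]=[C:6](/C)[O:9][CH2:8][CH:5]=[CH2:3]>>[CH2:8]=[CH:5][CH2:3][C@H:1]([C@H]1CC[C@H](c2ccc(cc2)N2C(=O)c3c(ncnc3OCC2)N)CC1)[C:6](C)=[O:9]`. The forecaster thought at once of a single concerted step. The drawing shows the Claisen rearrangement of an allyl enol ether.

I read the drawing before anything else. C8-O9 breaks and C3-C1 forms. C6-C1 becomes a single bond and O9-C6 turns into a double bond. C3-C5 turns into a single bond and C5-C8 turns into a double bond. C6 bears the methyl group and O9. C1 bears the cyclohexane ring. The aryl ring and the heterocycle on it are drawn alike on both sides.

Now I follow the forecaster, one thought at a time. The forecaster reasoned that turning the enol ether into a ketone carbonyl should make the step clearly exothermic. The forecaster argued that this should place the transition state early, with bond breaking more advanced than bond making. It expected a stretched C8-O9 bond and a forming C3-C1 bond that should be long. The forecaster thought the methyl group on C6 would lower the barrier. It reasoned that the cyclohexyl group on C1 would offset part of that benefit and would slightly lengthen the forming bond. The forecaster judged that the remote heterocycle would have essentially no effect in the gas phase. It judged that the opposing effects would leave a net lowering relative to the unsubstituted parent.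

I leave the forecast there and open the calculation. Barriers start from the minimum on the reactant side, in gas-phase electronic energy. Both geometries and energies stem from a neural network potential, OrbMol v2.

I commit to the height first. The step costs a 28.1 kcal/mol barrier. The blind guess of 29.0 kcal/mol for the barrier came out 0.9 kcal/mol too high. For the balance between the two sides I note a reaction energy of -21.8 kcal/mol from start to end of the path. A single starting conformer underlies the barrier.

Now the bonds. The bond orders are Wiberg values, computed with GFN2-xTB. The bonds that form and break carry a C3-C1 bond order of 0.32 at the transition state and a C8-O9 bond order of 0.47. I look at the enol side next. It shows a C6-C1 bond order of 1.45 and an O9-C6 bond order of 1.35. The allyl side shows a C5-C8 bond order of 1.36 and a C3-C5 bond order of 1.55.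

Lengths now, one bond at a time. I take C8-O9 here. The reactant has C8-O9 of length 1.43 Å at the path's reactant end. The optimised transition state has C8-O9 at 1.88 Å in the transition state. The forecast of 1.97 Å for C8-O9 was 0.09 Å too long.

I turn to C3-C1 now. The product has a C3-C1 separation of 1.55 Å in the path's last minimum. The transition state has a C3-C1 separation of 2.25 Å at the saddle. The guess of 2.31 Å for C3-C1 proved 0.06 Å too long. The potential approximates ωB97M-V with def2-TZVPD. To match DFT on like steps, the energy of the saddle point was lowered by three tenths of a kcal/mol.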